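`C[S:6]CC1CC1.C1CC1[CH2:7][Br:9]`

Notes to self, starting from the drawing. S6 carries a methyl group and a cyclopropylmethyl group. C7 is a methylene carbon with a cyclopropyl ring on one side and Br9 on the other. The whole step as drawn: `C[S:6]CC1CC1.C1CC1[CH2:7][Br:9]>>C[S@@+:6](CC1CC1)[CH2:7]C1CC1.[Br-:9]`. S6-C7 forms, C7-Br9 breaks, and the sulfur ends with a formal positive charge beside a free bromide anion.

The step drawn here, read from left to right, is a bimolecular alkylation of a sulfide by an alkyl halide to a sulfonium salt.

How high should the barrier be, going by the structures? The forecaster reasoned that neither group on S6 should obstruct the approach to C7. It expected the cyclopropyl ring to leave the backside open. It also expected the ring's bent bonds to donate a little electron density into the transition state. The forecaster judged bromide a good leaving group. The barrier should then be the usual one for a sulfide and a primary bromide in a polar medium, lowered a little by the ring.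

For the overall energy, the forecaster reasoned that the new sulfur-carbon bond should be a weak one and that the positive charge would sit on a large, polarizable atom. It expected the medium to stabilise the separated ions considerably, and it expected the electronic energy to end up slightly below the neutral reactants.

Time to put energies on all this. Energies are given in electronic energy at ωB97M-V/def2-TZVP//B3LYP-D3(BJ)/ma-def2-SVP (with p functions on hydrogen) in a conductor-like polarizable continuum model of acetonitrile, unless something else is named, and a barrier is counted from the separated molecules; the geometries were optimised in that medium too.

The calculation finds a barrier in electronic energy above the separated molecules at ωB97M-V/def2-TZVP//B3LYP-D3(BJ)/ma-def2-SVP (with p functions on hydrogen) in a conductor-like polarizable continuum model of acetonitrile that comes to 15.4 kcal/mol. The blind forecast of 21.0 kcal/mol for the barrier in electronic energy above the separated molecules at ωB97M-V/def2-TZVP//B3LYP-D3(BJ)/ma-def2-SVP (with p functions on hydrogen) in a conductor-like polarizable continuum model of acetonitrile was 5.6 kcal/mol too high.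

Now the other kinds of energy for this same saddle point, one rung at a time. Zero-point energy is the opening rung. Going from electronic energy to electronic energy with zero-point energy at B3LYP-D3(BJ)/ma-def2-SVP (with p functions on hydrogen) in a conductor-like polarizable continuum model of acetonitrile moves the barrier, counted from the separated molecules, by 0.2 kcal/mol, which counts as about the same. Enthalpy is the next one. Going from electronic energy to enthalpy at B3LYP-D3(BJ)/ma-def2-SVP (with p functions on hydrogen) in a conductor-like polarizable continuum model of acetonitrile moves the barrier, counted from the separated molecules, by 0.3 kcal/mol, which counts as about the same.

Then free energy. Going from electronic energy to free energy (harmonic, 1 atm) at B3LYP-D3(BJ)/ma-def2-SVP (with p functions on hydrogen) in a conductor-like polarizable continuum model of acetonitrile raises the barrier, counted from the separated molecules, by 10.0 kcal/mol. The saddle point stands at a barrier in free energy (harmonic, 1 atm) above the separated molecules at ωB97M-V/def2-TZVP//B3LYP-D3(BJ)/ma-def2-SVP (with p functions on hydrogen) in a conductor-like polarizable continuum model of acetonitrile that comes to 25.4 kcal/mol.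

The treatment of low modes after Grimme gives each vibration an entropy between that of a harmonic oscillator and that of a free rotor, closer to the rotor the softer the vibration, while zero-point energy and enthalpy stay harmonic. With that treatment the calculation has a barrier in free energy (low modes after Grimme, 1 atm) above the separated molecules at ωB97M-V/def2-TZVP//B3LYP-D3(BJ)/ma-def2-SVP (with p functions on hydrogen) in a conductor-like polarizable continuum model of acetonitrile that comes to 27.3 kcal/mol.

The last rung is the standard state. The harmonic treatment comes to a barrier in free energy (harmonic, 1 M) above the separated molecules at ωB97M-V/def2-TZVP//B3LYP-D3(BJ)/ma-def2-SVP (with p functions on hydrogen) in a conductor-like polarizable continuum model of acetonitrile that comes to 23.5 kcal/mol. Its counterpart is a barrier in free energy (low modes after Grimme, 1 M) above the separated molecules at ωB97M-V/def2-TZVP//B3LYP-D3(BJ)/ma-def2-SVP (with p functions on hydrogen) in a conductor-like polarizable continuum model of acetonitrile that comes to 25.4 kcal/mol.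

Where does the step lead? The path closes with a reaction energy of -12.0 kcal/mol in electronic energy between the minima at the two ends of the path at ωB97M-V/def2-TZVP//B3LYP-D3(BJ)/ma-def2-SVP (with p functions on hydrogen) in a conductor-like polarizable continuum model of acetonitrile. The method of the geometries gives a reaction energy of -12.0 kcal/mol in electronic energy between the minima at the two ends of the path at B3LYP-D3(BJ)/ma-def2-SVP (with p functions on hydrogen) in a conductor-like polarizable continuum model of acetonitrile. The two sides stand apart with a reaction energy of -8.3 kcal/mol in electronic energy between the separate, relaxed molecules of the two sides at ωB97M-V/def2-TZVP//B3LYP-D3(BJ)/ma-def2-SVP (with p functions on hydrogen) in a conductor-like polarizable continuum model of acetonitrile. The blind forecast of -3.0 kcal/mol for the reaction energy in electronic energy between the separate, relaxed molecules of the two sides at ωB97M-V/def2-TZVP//B3LYP-D3(BJ)/ma-def2-SVP (with p functions on hydrogen) in a conductor-like polarizable continuum model of acetonitrile was 5.3 kcal/mol too high.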